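`COC(=O)[N-:4]/[N+:8](C)=[N:3]/C.C[Se][CH:9]=[CH2:7]>>COC(=O)[N:4]1[N:8](C)[N:3](C)[C@@H:9]([Se]C)[CH2:7]1`

`COC(=O)[N-:4]/[N+:8](C)=[N:3]/C.COC(=O)[CH:9]=[CH2:7]>>COC(=O)[N:4]1[N:8](C)[N:3](C)[C@H:9](C(=O)OC)[CH2:7]1`

Taken from left to right as drawn, the one reaction is a 1,3-dipolar cycloaddition of an azimine to an alkene and so is the other.

One swap between the two: the group on C9 is a methylseleno group in the methylseleno member and a methoxycarbonyl group in the methoxycarbonyl member. Each left-hand side holds two separate molecules. One is the azimine, with its three nitrogens in a chain: N3 carries a methyl group and is double-bonded to N8; N8 carries a methyl group and the formal positive charge; N4 carries the formal negative charge and a methoxycarbonyl group of its own. That one is a fixed part of both reactions, so it is worth keeping apart from the varied group on C9. The other molecule is the alkene, with its double bond between C9 and C7: C7 is a plain methylene end, and C9 bears one hydrogen and the varied group.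

Each right-hand side is one molecule, a saturated five-membered ring running N4, N8, N3, C9, C7 and back to N4. For both reactions, N3-C9 and N4-C7 are the new bonds. N3-N8 drops to a single bond, C9-C7 drops to a single bond, and the two formal charges are gone.

On the left-hand side, the varied group stands directly on C9, an alkene carbon whose bonds change. On the right-hand side it stands on that same atom, now a ring carbon joined to N3 and C7. The methylseleno group is attached through selenium, the methoxycarbonyl group through its carbonyl carbon.

A reaction energy is, for both members, the difference between the separate, relaxed molecules of the two sides, left-hand side subtracted from right-hand side; only the medium changes; the reaction energies stay electronic and at B3LYP-D3(BJ)/def2-SVP; reactants and products keep their gas-phase structures, and the solvent model is applied to these in a single-point calculation; reaction energies are ranked with their signs, the more negative being the lower, and not ranked at 1.0 kcal/mol or less apart.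

In the gas phase, -45.3 kcal/mol is computed as the reaction energy of the methylseleno member, -40.7 kcal/mol as that of the methoxycarbonyl member; the difference comes to 4.6 kcal/mol, and the lower value belongs to the methylseleno member.

In a conductor-like polarizable continuum model of acetonitrile the methylseleno member shows a reaction energy of -38.4 kcal/mol, the methoxycarbonyl member one of -34.9 kcal/mol; the methylseleno member's reaction energy is the lower of the two, by 3.5 kcal/mol.

Run the methoxycarbonyl member's reaction forwards and the methylseleno member's backwards, on paper: the energy of that exchange is the methoxycarbonyl member's reaction energy less the methylseleno member's.

From the gas phase to the conductor-like model of acetonitrile, +6.9 kcal/mol is the shift of the methylseleno member's reaction energy and +5.8 kcal/mol that of the methoxycarbonyl member's; that takes the difference from +4.6 kcal/mol to +3.5 kcal/mol: a change of 1.1 kcal/mol.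

Within the class (289 counted pairs from 214 reactions), the median shift of a reaction energy is 6.1 kcal/mol in size, the median change of a difference 1.0 kcal/mol; eight in ten differences change by 1.7 kcal/mol or less; for the 224 pairs that can be ranked in the gas phase, the ranking in the conductor-like model of acetonitrile is the same in 193, reversed in 1 and too close to call in 30; that count includes this pair.

For one more pair from the class, the difference in the gas phase is kept as the estimate in the conductor-like model of acetonitrile, with 1.7 kcal/mol either way covering eight cases out of ten; of the 224 ranked pairs the ranking survives in 193; one reaction energy alone shifts by 6.1 kcal/mol in the median, at least double the 1.0 kcal/mol of a difference; what is measured is the change of medium, not the error of the continuum model.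

Carried over unchanged, this pair's difference would be off by 1.1 kcal/mol, within the 1.7 kcal/mol allowed; in the gas phase as in the conductor-like model of acetonitrile, the lower reaction energy belongs to the methylseleno member.

How often such an estimate holds was counted on some computed cases of the class; for further cases it may hold less often.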